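Two bonds have to change, one made and one broken, in `c1ccc(CCC[S@H+:9][SiH2-:2])cc1>>c1ccc(CCC[S:9][SiH3:2])cc1`: Si2-H9 forms and S9-H9 breaks. The step drawn here, read from left to right, is a shift of a hydrogen from sulfur to silicon in the Lewis adduct of a silylene with a single thiol molecule, the second half of the insertion into the S-H bond, computed in the gas phase. The reactant is a single molecule with formal charges on two neighbouring atoms. S9 carries the plus charge and is joined to H9, to Si2 and to the end carbon of a straight chain of three methylene groups. The far end of that chain is attached to a benzene ring, six carbons as drawn. Si2 carries the minus charge and is joined to S9 and to two hydrogens. H9 passes between two atoms that are already neighbours, and its path runs across the single bond drawn as Si2-S9. In the product, Si2 bears three hydrogens, the former H9 among them, while S9 is joined only to Si2 and the chain carbon, and both formal charges are gone. Geometries from B3LYP-D3(BJ)/def2-SVP; on them electronic energies in the gas phase, barriers from the reactant at its lowest located minimum. At B3LYP/def2-SVP this step's barrier is 14.8 kcal/mol, at B3LYP-D3(BJ)/def2-SVP 15.4 kcal/mol: a move by +0.6 kcal/mol. In its class the 141 steps computed alike have a median move of +0.7 kcal/mol; eight of ten are found in the span from -0.7 kcal/mol to +2.0 kcal/mol: this step lies inside that span. The class's median move, +0.7 kcal/mol, is smaller than the allowance, so it is the allowance that counts; the barrier at B3LYP-D3(BJ)/def2-SVP of a next step computed alike is estimated by its barrier at B3LYP/def2-SVP with the class's median added, give or take 1.4 kcal/mol: for eight of ten or more of the counted steps the allowance was enough. The bare distance between this step's two barriers is 0.6 kcal/mol; the sum comes to 15.5 kcal/mol with the median, 0.1 kcal/mol away: within the allowance. The 141 steps counted include this step.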